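`CC(C)C[C:9](/[CH:6]=[C:4](/C)[O:1][SiH3:5])=[O:7]`

A silyl group sits on O1, a methyl group on C4 and an isobutyl group on C9 in the step as drawn: `CC(C)C[C:9](/[CH:6]=[C:4](/C)[O:1][SiH3:5])=[O:7]>>CC(C)C/[C:9](=[CH:6]/[C:4](C)=[O:1])[O:7][SiH3:5]`. As drawn, from left to right, this step is a 1,5-shift of a silyl group between the two oxygens of a silyl enol ether of a 1,3-dicarbonyl compound.

The reactant, `CC(C)C[C:9](/[CH:6]=[C:4](/C)[O:1][SiH3:5])=[O:7]`, carries its two oxygens on a three-carbon chain made of C4, C6 and C9. O1 is singly bonded to C4 and holds Si5, a silicon that bears three hydrogens and no other group. O7 is a ketone oxygen, double-bonded to C9 and bonded to nothing else. Between the two oxygen-bearing carbons stands C6, which bears one hydrogen, is double-bonded to C4 and is singly bonded to C9. One end of the chain is therefore the silyl enol ether end, with the methyl group on C4. The other end is the ketone end, with the methylene of the isobutyl group joined directly to C9.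

Silicon is the one atom that changes partners: the O1-Si5 bond breaks and the O7-Si5 bond forms. The carbon chain stays whole, and each carbon keeps its substituent. The double bonds shift along the chain: C4-O1 rises to a double bond, C6-C4 drops to a single bond, C9-C6 rises to a double bond and O7-C9 drops to a single bond.

The product, `CC(C)C/[C:9](=[CH:6]/[C:4](C)=[O:1])[O:7][SiH3:5]`, is a methyl ketone at C4 and a silyl enol ether at C9. The two ends of the chain differ, one with methyl and one with isobutyl, so reactant and product are two different isomers.

The geometries come from B3LYP-D3(BJ)/def2-SVP; the barriers, electronic energies in the gas phase, count from the reactant at its lowest located minimum. From B3LYP-D3(BJ)/def2-SVP to ωB97M-V/def2-TZVP this step's barrier goes from 5.1 kcal/mol to 5.2 kcal/mol: by +0.1 kcal/mol. Among the 106 steps of its class computed alike the median move is +0.1 kcal/mol; between -0.4 kcal/mol and +0.6 kcal/mol lie eight of ten: this step lies inside that span. A small median move, +0.1 kcal/mol: what counts on a next step of this class computed alike is the allowance, 0.5 kcal/mol around the barrier at B3LYP-D3(BJ)/def2-SVP with the median added: it held in eight of ten or more of these steps. For this step the sum is 5.2 kcal/mol and the barrier at ωB97M-V/def2-TZVP 5.2 kcal/mol: 0.0 kcal/mol apart, within the allowance; without the median added the miss is 0.1 kcal/mol; this step is itself among the 106 steps counted.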